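`Fc1cccc([C@@H:2]2[CH2:1][CH:7]=[N:5]2)c1`

Look at C1-C2, C1-C7, N5-C2 and C7-N5 in the reaction as drawn: `Fc1cccc([C@@H:2]2[CH2:1][CH:7]=[N:5]2)c1>>Fc1cccc(/[CH:2]=[N:5]\[CH:7]=[CH2:1])c1`. The step drawn here, read from left to right, is a four-electron ring opening of a 1-azetine.

What do you have on the left? A four-membered ring of three carbon atoms and one nitrogen atom. Walk round it and you pass C2, C1, C7 and N5, and then you are back at C2. C1 is a methylene carbon with single bonds to C2 and C7. C7 bears one hydrogen and has a double bond to N5. N5 bears no hydrogen and has a single bond to C2. And what sits on C2? One hydrogen and a fluorophenyl group, a benzene ring with its fluorine meta to the point of attachment. C2 is drawn as a stereocentre of one configuration, and it is the one ring atom with a substituent other than hydrogen.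

Which bond is broken? C1-C2 breaks, and the ring opens there. Which bond is made between atoms that were unbonded? None: the other three labels mark changes of order between neighbours. C7-N5 drops to a single bond. N5-C2 rises to a double bond, and C1-C7 rises to a double bond.

What do you have on the right? An open chain, `[CH2:1]=[CH:7]/[N:5]=[CH:2]\c1cccc(F)c1`, with two new double bonds linked through N5 and C7. C1 is now a methylene end, C2 bears the fluorophenyl group and one hydrogen, its stereocentre is gone, and the new double bond at N5 is drawn with the fluorophenyl group and C7 on the same side.

The geometries come from B3LYP-D3(BJ)/def2-SVP; the barriers, electronic energies in the gas phase, count from the reactant at its lowest located minimum. This step's barrier reads 34.6 kcal/mol at B3LYP-D3(BJ)/def2-SVP and 33.2 kcal/mol at B3LYP-D3(BJ)/def2-TZVP, a move by -1.4 kcal/mol. Over 328 steps of the class, computed alike, that change has a median of -1.3 kcal/mol; its middle eight tenths run from -1.7 kcal/mol to -0.7 kcal/mol: this step lies inside that span. Add the class's median to a barrier at B3LYP-D3(BJ)/def2-SVP: in eight of ten or more of these steps the sum lay within 0.6 kcal/mol of the barrier at B3LYP-D3(BJ)/def2-TZVP; on a next step of the class allow for as much. Held against this step: the sum, 33.3 kcal/mol, lies 0.1 kcal/mol from the barrier at B3LYP-D3(BJ)/def2-TZVP, 33.2 kcal/mol: inside the allowance.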